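`[H]/[O+:8]=[C-:4]/[CH:2](N)[C:6](=O)O`

Groups at the reacting atoms, as drawn: C2 carries an amino group, one hydrogen and a carboxylic acid group whose carbon is C6, and its neighbour C4 is bonded to C2 and O8 alone: `[H]/[O+:8]=[C-:4]/[CH:2](N)[C:6](=O)O>>N/[CH:2]=[C:4](\[OH:8])[C:6](=O)O`. The class of this step gathers steps that start from one molecule, drawn from a public data set and recomputed alike, in each of which, as here, a carbon-carbon bond forms, a carbon-carbon bond breaks, a carbon-carbon single bond becomes a double bond and a carbon-oxygen double bond becomes a single bond. In the steps of one class the same bonds change and the same ones share an atom; the members have at most 10 non-hydrogen atoms.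

The reactant is one open-chain molecule, a chain of three carbons with C2 in the middle and C4 and C6 at the ends. It carries two formal charges, minus on C4 and plus on O8. O8 is doubly bonded to C4 and bears one hydrogen. In this step C6-C2 breaks and C6-C4 forms, which puts the carboxylic acid group on the neighbouring carbon. C4-O8 drops to a single bond, and C4-C2 rises to a double bond. At the saddle point C2, C4 and C6 form a three-membered ring, with O8 outside it. The product carries no formal charges: across its new double bond, C2 now bears the amino group and one hydrogen, and C4 bears the hydroxyl group of O8 and the carboxylic acid group.

Counted from the minimum at the reactant end of the path: electronic energies, gas phase, geometries from B3LYP-D3(BJ)/def2-SVP throughout. The barrier of this step: 9.0 kcal/mol at B3LYP-D3(BJ)/def2-SVP; 11.5 kcal/mol at ωB97M-V/def2-TZVP; the move, +2.5 kcal/mol. For that change the class's median is +2.4 kcal/mol over 62 steps computed alike; eight of ten lie between +0.4 kcal/mol and +3.7 kcal/mol; this step lies inside that span. What to allow for on a next step of this class computed alike: 2.0 kcal/mol around the barrier at B3LYP-D3(BJ)/def2-SVP with the class's median added, as in eight of ten or more of these steps. Left as it stands, this step's 9.0 kcal/mol at B3LYP-D3(BJ)/def2-SVP lies 2.5 kcal/mol from its barrier at ωB97M-V/def2-TZVP; the class's median added gives a sum of 11.4 kcal/mol, 0.1 kcal/mol away: within the allowance. The 62 steps counted include this step.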